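`C1CC[C:4](/[CH:3]=[N:5]/C2CC2)=[C:2]([CH3:1])C1`

The reactant is built on a six-membered carbon ring. Ring carbon C2 carries a methyl group, whose carbon is C1 and one of whose hydrogens is H1. Its neighbour C4, joined to C2 by the ring double bond, carries the imine carbon C3. C3 is double bonded to N5, and N5 bears a cyclopropyl group. The atoms C1, C2, C4, C3 and N5 thus form an unbroken chain of five atoms from the carbon that holds H1 to the nitrogen that receives it. The step as drawn is `C1CC[C:4](/[CH:3]=[N:5]/C2CC2)=[C:2]([CH3:1])C1>>C1CC/[C:4](=[CH:3]/[NH:5]C2CC2)[C:2](=[CH2:1])C1`. As drawn, from left to right, this step is a [1,5] sigmatropic shift of hydrogen from a methyl group, cis to the imine carbon and facing the lone pair of nitrogen, to the nitrogen of a 1-azadiene, giving a dienamine. One bond forms, H1-N5, and one breaks, H1-C1. In the drawn product C1-C2 rises to a double bond and C4-C3 rises to a double bond, while C2-C4 drops to a single bond and C3-N5 drops to a single bond.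

From these structures the forecaster reasoned that the shift should be pericyclic. The forecaster reasoned that the two bonds to H1 would change together in a single event and that the path would run in one stage. The barrier was expected to come from the stretching of H1-C1 and to be eased a little by nitrogen as the receiving atom and by the ring holding the chain in the required arrangement. The forecaster thought that the dienamine would be less favourable than the imine; it reasoned that the transition state should therefore lie toward the product and be late.

Those expectations can now be set against the path. What follows is electronic energy at B3LYP-D3(BJ)/def2-SVP in the gas phase, with each barrier counted from the minimum at the reactant end of the path, wherever nothing else is named. By bond order is meant the Wiberg bond order in the IAO basis, by charge the IAO charge. Where does the transition state lie? The transition state lies at 41% of the stretch of the path in which the bonds change. The atoms to watch at that point are H1, C1 and N5: 41% into the stretch of the path in which the bonds change, the electronic energy at B3LYP-D3(BJ)/def2-SVP in the gas phase stands at 27.3 kcal/mol above the minimum at the reactant end of the path; H1-N5 is 1.31 Å long (bond order 0.45), H1-C1 is 1.41 Å long (0.44). For the climb to this point the calculation gives a barrier that comes to 30.4 kcal/mol in electronic energy above the minimum at the reactant end of the path at ωB97M-V/def2-TZVP//B3LYP-D3(BJ)/def2-SVP in the gas phase. The path's own profile carries a barrier that comes to 27.3 kcal/mol in electronic energy above the minimum at the reactant end of the path at B3LYP-D3(BJ)/def2-SVP in the gas phase. The blind forecast of 34.0 kcal/mol for the barrier in electronic energy above the minimum at the reactant end of the path at B3LYP-D3(BJ)/def2-SVP in the gas phase was 6.7 kcal/mol too high. The blind forecast that the transition state would be late does not hold: judged by how far the bond changes have come at the transition state, 52% on average (under 40% early, over 60% late), the transition state is central; the per cent of the stretch says where it lies on the way, which is another measure.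

H1-N5 has made half of its change by 41% of the stretch of the path in which the bonds change, and H1-C1 has made half of its change by 39% of that stretch. As to the sequence of the two bonds, the blind forecast that the two bonds would change together along the path is left without a verdict here. On the form of the path, the forecast that the path would run in one stage holds: along the path the bonds change in one stage.

Then H1-N5 and H1-C1 again: 74% into the stretch of the path in which the bonds change, the electronic energy at B3LYP-D3(BJ)/def2-SVP in the gas phase stands at 16.0 kcal/mol above the minimum at the reactant end of the path; H1-N5 is 1.03 Å long (bond order 0.79), H1-C1 is 1.80 Å long (0.09). The path goes on beyond the point at 74% of that stretch: the energy there is still 11.4 kcal/mol above the minimum at the product end of the path. The step comes with a reaction energy of 4.6 kcal/mol in electronic energy between the minima at the two ends of the path at B3LYP-D3(BJ)/def2-SVP in the gas phase.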